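A ketene unit and a carboxylic acid group sit in the reactant, with one methylene carbon between them: `C[C:6](=[C:3]=O)[CH2:5][C:4](=O)O>>C[C:6]1([C:4](=O)O)[C:3](=O)[CH2:5]1`. The bonds that change in this step: two carbon-carbon bonds form, a carbon-carbon bond breaks and a carbon-carbon double bond becomes a single bond; the members of its class, steps that start from one molecule, drawn from a public data set and recomputed here, share this pattern. In the steps of one class the same bonds change and the same ones share an atom; the members have at most 10 non-hydrogen atoms.

Which atom carries what in the reactant? C6 is the inner carbon of the ketene unit: it bears a methyl group and the methylene carbon C5, and it is double-bonded to C3. C3 is the outer ketene carbon and bears the ketene oxygen. C5 carries two hydrogens and stands between C6 and C4. C4 is the carbon of the carboxylic acid group, with its carbonyl oxygen and its hydroxyl group.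

Which bonds change, and between which atoms? C5-C4 breaks and C4-C6 forms, and the carboxylic acid group leaves C5 for C6. C5-C3 forms, and C6-C3 drops to a single bond.

What is new in the product? It is a cyclopropanone, with a three-membered ring of C3, C5 and C6. C3 is the ketone carbon of that ring, and C6 bears both the methyl group and the carboxylic acid group.

One level throughout, B3LYP-D3(BJ)/def2-SVP, gas phase, geometries and harmonic frequencies included; in this class one molecule passes through the saddle point; each barrier is taken from the minimum at the reactant end of the path. A barrier with zero-point energy is the electronic barrier plus the change in the energy that vibrations retain at absolute zero. -3.1 kcal/mol: that is the correction of this step, whose barrier is 79.2 kcal/mol in electronic energy and 76.1 kcal/mol with zero-point energy. 257 steps counted for the class: a median correction of -2.0 kcal/mol, four in five between -3.1 kcal/mol and -1.3 kcal/mol; this step's correction lies at the lower end of that range. The rule to carry over: electronic barrier less 2.0 kcal/mol gives the barrier with zero-point energy, within 1.1 kcal/mol for at least four in five counted steps. Tried on this step: 79.2 kcal/mol with 2.0 kcal/mol taken off comes to 77.2 kcal/mol; the calculation gives 76.1 kcal/mol: 1.1 kcal/mol off, inside the margin.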